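`CCOc1ccc(-[n:7]2[n:3][n:8][c:9](C)[n:6]2)cc1`

Start with what sits on the ring, before you think about any energy. You have a five-membered ring of four nitrogens and one carbon. N7 carries a para-ethoxyphenyl group, C9 carries a methyl group, and N3, N8 and N6 carry no group. N7 is bonded to N3 and to N6, while C9 is bonded to N8 and to N6. Here is the step as drawn: `CCOc1ccc(-[n:7]2[n:3][n:8][c:9](C)[n:6]2)cc1>>CCOc1ccc([N-:7][N+:6]#[C:9]C)cc1.[N:3]#[N:8]`. As drawn, from left to right, this step is a loss of dinitrogen from a 2,5-disubstituted tetrazole to a nitrile imine. Read the two sides against each other and you see that two bonds break, C9-N8 and N7-N3. N3 and N8 depart as dinitrogen, and N7, N6 and C9 stay on as a chain that still holds the aryl group and the methyl group.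

What should you look for? The forecaster reasoned that the ring would give up its delocalization for a high-energy dipole with separated charges. It expected that cost to be set against the gain from the new nitrogen-nitrogen triple bond. It expected one transition state and no intermediate on the way. The forecaster judged that this transition state would lie central between the two ends. It expected C9-N8 to change before N7-N3, on the mistaken premise that a carbon-nitrogen bond in such a ring should be the weaker one, when in fact the nitrogen-nitrogen bond is the weaker of the pair. On the forecaster's premise, the nitrogen-nitrogen bonds should meanwhile keep part of the ring's sextet intact.

Now you need two conventions. From here on, what follows is electronic energy at B3LYP-D3(BJ)/def2-SVP in the gas phase wherever nothing else is named, with each barrier counted from the minimum at the reactant end of the path. Likewise, by bond order is meant the Wiberg bond order in the IAO basis, by charge the IAO charge.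

Do the two bonds change together or one after the other? C9-N8 reaches half of its change at 56% of the stretch of the path in which the bonds change, and N7-N3 reaches half of its change at 32% of that stretch. The blind forecast that C9-N8 would change before N7-N3 along the path does not hold: along the path C9-N8 lags behind N7-N3.

Look at C9-N8 and N7-N3 at this next point: 50% into the stretch of the path in which the bonds change, the electronic energy at B3LYP-D3(BJ)/def2-SVP in the gas phase stands at 37.3 kcal/mol above the minimum at the reactant end of the path; C9-N8 is 1.58 Å long (bond order 0.82), N7-N3 is 2.12 Å long (0.43).

Where does the transition state lie? The transition state comes at 61% of the stretch of the path in which the bonds change. The blind forecast that the transition state would be central does not hold: judged by how far the bond changes have come at the transition state, 68% on average (under 40% early, over 60% late), the transition state is late; the per cent of the stretch says where it lies on the way, which is another measure.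

How high is it? The calculation gives a barrier of 47.9 kcal/mol in electronic energy above the minimum at the reactant end of the path at ωB97M-V/def2-TZVP//B3LYP-D3(BJ)/def2-SVP in the gas phase. Alongside it stands a barrier of 40.1 kcal/mol in electronic energy above the minimum at the reactant end of the path at B3LYP-D3(BJ)/def2-SVP in the gas phase. The blind forecast of 42.0 kcal/mol for the barrier in electronic energy above the minimum at the reactant end of the path at B3LYP-D3(BJ)/def2-SVP in the gas phase was 1.9 kcal/mol too high, which counts as a hit. As for the shape of the profile, the blind forecast that the path would run in one stage holds: the path has a single stage.

Beyond the saddle point, take C9-N8 and N7-N3 once again: 76% into the stretch of the path in which the bonds change, the electronic energy at B3LYP-D3(BJ)/def2-SVP in the gas phase stands at 36.5 kcal/mol above the minimum at the reactant end of the path; C9-N8 is 2.04 Å long (bond order 0.26), N7-N3 is 2.30 Å long (0.18). At 76% of that stretch the path is not yet at its end: the energy there lies 16.1 kcal/mol above the minimum at the product end of the path. The whole path comes to a 20.4 kcal/mol reaction energy in electronic energy between the minima at the two ends of the path at B3LYP-D3(BJ)/def2-SVP in the gas phase.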